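The 3-cyanophenyl member: `N#Cc1cccc([CH2:7][OH:1])c1.COC[CH:6]=[O:3]>>N#Cc1cccc([CH:7]=[O:1])c1.COC[CH2:6][OH:3]`

The oxazol-2-yl member: `c1coc([CH2:7][OH:1])n1.COC[CH:6]=[O:3]>>c1coc([CH:7]=[O:1])n1.COC[CH2:6][OH:3]`

The two reactions drawn here belong to one class: read from left to right, each is an uncatalysed transfer of two hydrogens from an alcohol to a carbonyl group.

Both reactions share one aldehyde, methoxyacetaldehyde, in which the carbonyl carbon C6 is double-bonded to O3 and carries a methoxymethyl group. In both, this aldehyde meets a primary alcohol, in which C7 bears O1, H7 and a ring, and O1 bears H1. The reacting atoms and their labels are the same in the two members. H7 passes from C7 to C6: H7-C7 breaks and H7-C6 forms. H1 passes from O1 to O3: O1-H1 breaks and H1-O3 forms. C6-O3 drops to a single bond, and C7-O1 rises to a double bond.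

The one change is the ring. The 3-cyanophenyl member has a six-membered carbon ring with a cyano group in the meta position. The oxazol-2-yl member has a five-membered ring of three carbons, one oxygen and one nitrogen. This group sits directly on C7, an atom whose bond to H7 breaks and whose bond to O1 becomes double. In the oxazol-2-yl member, the ring carbon bonded to C7 stands between the ring oxygen and the ring nitrogen. In the 3-cyanophenyl member, the cyano group stands further off, on the ring. Each reaction gives two products: an aldehyde with C7 as its carbonyl carbon and the ring still attached, and the primary alcohol formed from methoxyacetaldehyde, with C6 now bearing the former H7 and O3 bearing the former H1.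

Either member's barrier starts from the separated molecules; every barrier below is an electronic energy at B3LYP-D3(BJ)/def2-SVP; both media use one set of geometries, optimised in the gas phase; gaps of 1.0 kcal/mol or less are left uncalled.

The barriers in the gas phase are 12.7 kcal/mol for the 3-cyanophenyl member and 17.6 kcal/mol for the oxazol-2-yl member: the two lie 4.9 kcal/mol apart, and the 3-cyanophenyl member has the lower barrier.

In a conductor-like polarizable continuum model of acetonitrile the barrier is 16.9 kcal/mol for the 3-cyanophenyl member and 19.1 kcal/mol for the oxazol-2-yl member: the 3-cyanophenyl member has the lower barrier, by 2.2 kcal/mol.

The change from the gas phase to the conductor-like model of acetonitrile moves the 3-cyanophenyl member's barrier by +4.2 kcal/mol and the oxazol-2-yl member's by +1.5 kcal/mol; the gap, the oxazol-2-yl member's barrier less the 3-cyanophenyl member's, goes from +4.9 kcal/mol to +2.2 kcal/mol: a move of 2.7 kcal/mol.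

For the 271 pairs counted in this class, which 267 reactions make up, a gap moves by 0.4 kcal/mol in the median where a barrier moves by 2.4 kcal/mol (sizes alone), and by 0.9 kcal/mol or less in eight pairs of ten; 163 of the pairs have a gap that is called in the gas phase: in the conductor-like model of acetonitrile the order is kept in 133 of these, turned round in none and too close to call in 30; this pair is one of those counted.

Turning to a further pair of the class, the gap in the gas phase stands for the gap in the conductor-like model of acetonitrile, give or take 0.9 kcal/mol in eight cases of ten; a single barrier is another matter: its median move, 2.4 kcal/mol, is at least twice the gap's, 0.4 kcal/mol; these numbers are on the change of medium alone, not on how true the continuum model is.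

With 2.7 kcal/mol, the move of this pair's gap lies beyond the allowance of 0.9 kcal/mol; the pair's order holds: the 3-cyanophenyl member has the lower barrier in the gas phase and in the conductor-like model of acetonitrile.

How often such an estimate holds was counted on some computed cases of the class; for further cases it may hold less often.

Outside that comparison, on the same geometries, the more reliable ωB97M-V/def2-TZVP gives gas-phase barriers of 22.3 kcal/mol for the 3-cyanophenyl member and 28.2 kcal/mol for the oxazol-2-yl member.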